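The forecaster had the drawing and nothing more: the structures, the bonds that change, the level and the medium, and no number of the calculation. The drawing is this: `C[C@@H:9]1[CH:6]=[C:7](c2ccc(C#N)cc2)[CH2:5][N:8]=[N:1]1>>C/[CH:9]=[CH:6]/[C:7](c1ccc(C#N)cc1)=[CH2:5].[N:8]#[N:1]`. The step drawn here, read from left to right, is a retro-Diels-Alder loss of dinitrogen from a 3,6-dihydropyridazine to a diene.

Read the left side the way a chemist reads any ring. It has six members: N1, N8, C5, C7, C6 and C9. N1 and N8 are joined by a double bond, and C6 and C7 by another. C9 carries a methyl group and a hydrogen. C5 is a plain methylene. C7 carries the aryl ring, with the cyano group in the para position. On the right side the ring is gone. C9-N1 breaks and C5-N8 breaks, and the two nitrogens leave as dinitrogen, with N8-N1 ending as a triple bond. C6-C7 drops to a single bond, and C9-C6 and C7-C5 each rise to a double bond. That gives an open diene with the methyl group at one end and the aryl ring on an inner carbon.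

From these structures the forecaster reasoned that dinitrogen would be a very stable thing to make. It expected that to pull the transition state toward the reactant side. It also reasoned that two carbon-nitrogen bonds would need a real stretch, which should hold the saddle point back from that side. The forecaster concluded that the transition state should be central. The two breaking bonds were expected to differ. The forecaster reasoned that the methyl group on C9 should help carry any radical or cationic character, and it expected C9-N1 to be the longer bond at the saddle point. The forecaster judged the help from the aryl ring near C5 to be more remote, and it expected C5-N8 to stretch somewhat less. On the barrier, the forecaster reasoned that forming dinitrogen should ease the climb, and that the two nitrogens would already start with a double bond between them. It guessed a figure for the barrier and figures for both distances from that reasoning alone.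

Now the calculation. Start with the methyl side. The calculation has a C9-N1 distance of 1.52 Å at the reactant end of the path and then a C9-N1 distance of 1.90 Å at the transition state. The forecast of 2.12 Å for C9-N1 was 0.22 Å too long. On the methylene side, the ring holds a C5-N8 distance of 1.50 Å at the reactant end of the path and the optimised structure has a C5-N8 distance of 1.75 Å at the transition state. The forecast of 2.00 Å for C5-N8 was 0.25 Å too long.

For what comes next, charges are IAO charges and bond orders are Wiberg bond orders in the IAO basis. The structure between the two ends has a single imaginary frequency of 506i cm-1, and the path runs in one stage. Of the stretching of the two breaking bonds in the imaginary mode, C9-N1 makes up 52%. Turning to the two nitrogens, the calculation sets a charge of -0.09 e on N8 at the reactant end of the path beside a charge of -0.05 e on N8 at the transition state. Its partner shows a charge of -0.10 e on N1 at the reactant end of the path and a charge of -0.08 e on N1 at the transition state.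

The two breaking bonds appear as C9-N1 with a bond order of 0.53 and C5-N8 with a bond order of 0.65. The bonds of the diene ends and of the nitrogen pair appear as C9-C6 with a bond order of 1.30, C7-C5 with a bond order of 1.22 and N8-N1 with a bond order of 2.34. The bond in the middle of the diene stands as C6-C7 with a bond order of 1.50. How far have the two breaking bonds come by this point? C9-N1 has made 43% of its change in bond order. On the methylene side, C5-N8 has made 32% of its change in bond order. The two breaking bonds have made 37% of their change in bond order on average. The blind forecast that the transition state would be central does not hold: the saddle point is early.

That leaves the energy of the step. Unless something else is named, an energy here is an enthalpy at B3LYP-D3(BJ)/def2-SVP in the gas phase, and a barrier is counted from the minimum at the reactant end of the path. Going from the ring to the diene and dinitrogen, the calculation arrives at a -32.8 kcal/mol reaction energy in enthalpy between the minima at the two ends of the path at B3LYP-D3(BJ)/def2-SVP in the gas phase. The climb to the saddle point comes out as a barrier in enthalpy above the minimum at the reactant end of the path at B3LYP-D3(BJ)/def2-SVP in the gas phase that comes to 7.1 kcal/mol. The blind forecast of 27.0 kcal/mol for the barrier in enthalpy above the minimum at the reactant end of the path at B3LYP-D3(BJ)/def2-SVP in the gas phase was 19.9 kcal/mol too high.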